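I start from the drawing: `C[C:3]1=[N+:6]([O-:4])CCC1.CO/[CH:1]=[CH:8]/C>>CO[C@@H:1]1[C@@:3]2(C)CCC[N:6]2[O:4][C@H:8]1C`. C3 carries a methyl group and sits in a ring of five atoms with N6. N6 bears the formal positive charge, and O4 on it bears the formal negative charge. On the other molecule, C1 carries a methoxy group and C8 carries a methyl group. Two new bonds form: C3-C1 and O4-C8. C3-N6 drops to a single bond. C1-C8 drops to a single bond. The new ring holds C3, C1, C8, O4 and N6, and it shares C3-N6 with the old ring.

As drawn, from left to right, this step is a 1,3-dipolar cycloaddition of a nitrone to an alkene.

The transition state I follow is endo, and its reacting atoms form a ring of five atoms. Endo and exo go by the alkene's methyl group here, and not by its ether group. Now the open questions. How high is this saddle point? How far does its number move when I change the kind of energy? What happens when I change the level, and then the medium?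

I need a convention before I take any energy. Unless the sentence names something else, read every energy as electronic energy at ωB97M-V/def2-TZVP on geometries from B3LYP-D3(BJ)/def2-SVP in the gas phase and every barrier as measured from the separated molecules. On that footing, the step faces a 24.1 kcal/mol barrier at ωB97M-V/def2-TZVP//B3LYP-D3(BJ)/def2-SVP in the gas phase, in electronic energy, above the separated molecules.

I walk through the kinds of energy one at a time. Zero-point energy comes first, and with it I stand at a 25.6 kcal/mol barrier at ωB97M-V/def2-TZVP//B3LYP-D3(BJ)/def2-SVP in the gas phase, in electronic energy with zero-point energy, above the separated molecules. Enthalpy is next, and there the step has a 24.6 kcal/mol barrier at ωB97M-V/def2-TZVP//B3LYP-D3(BJ)/def2-SVP in the gas phase, in enthalpy, above the separated molecules. Then comes free energy, where I write down a 39.7 kcal/mol barrier at ωB97M-V/def2-TZVP//B3LYP-D3(BJ)/def2-SVP in the gas phase, in free energy (harmonic, 1 atm), above the separated molecules.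

The low modes need a word. The treatment after Grimme gives each vibration an entropy between that of a harmonic oscillator and that of a free rotor, closer to the rotor the softer the vibration, while zero-point energy and enthalpy stay harmonic. With that treatment I land on a 40.0 kcal/mol barrier at ωB97M-V/def2-TZVP//B3LYP-D3(BJ)/def2-SVP in the gas phase, in free energy (low modes after Grimme, 1 atm), above the separated molecules.

Now I switch the standard state. The harmonic treatment then gives a 37.8 kcal/mol barrier at ωB97M-V/def2-TZVP//B3LYP-D3(BJ)/def2-SVP in the gas phase, in free energy (harmonic, 1 M), above the separated molecules. The treatment after Grimme gives a 38.1 kcal/mol barrier at ωB97M-V/def2-TZVP//B3LYP-D3(BJ)/def2-SVP in the gas phase, in free energy (low modes after Grimme, 1 M), above the separated molecules.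

Next I keep the geometries and swap the level. With the saddle point and the minima on both sides kept as optimised at B3LYP-D3(BJ)/def2-SVP, the barrier in electronic energy above the separated molecules in the gas phase comes to 18.5 kcal/mol at B3LYP-D3(BJ)/def2-SVP, 29.3 kcal/mol at B3LYP/6-31G(d), 19.7 kcal/mol at M06-2X/6-31G(d), 23.5 kcal/mol at PBE0-D3(BJ)/def2-TZVP and 24.1 kcal/mol at ωB97M-V/def2-TZVP. I take the shifts one at a time. Going from B3LYP-D3(BJ)/def2-SVP to B3LYP/6-31G(d)//B3LYP-D3(BJ)/def2-SVP, in electronic energy in the gas phase, raises the barrier, counted from the separated molecules, by 10.8 kcal/mol. Next, going from B3LYP-D3(BJ)/def2-SVP to M06-2X/6-31G(d)//B3LYP-D3(BJ)/def2-SVP, in electronic energy in the gas phase, raises the barrier, counted from the separated molecules, by 1.2 kcal/mol. Then, going from B3LYP-D3(BJ)/def2-SVP to PBE0-D3(BJ)/def2-TZVP//B3LYP-D3(BJ)/def2-SVP, in electronic energy in the gas phase, raises the barrier, counted from the separated molecules, by 5.0 kcal/mol.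

The medium comes last, and I have four shifts to note. Going from the gas phase to a conductor-like polarizable continuum model of acetonitrile at B3LYP-D3(BJ)/def2-SVP, in electronic energy, raises the barrier, counted from the separated molecules, by 4.0 kcal/mol. Beside it, going from the gas phase to the SMD (solvation model based on density) continuum model of acetonitrile at B3LYP-D3(BJ)/def2-SVP, in electronic energy, raises the barrier, counted from the separated molecules, by 3.9 kcal/mol. Then, going from the gas phase to a conductor-like polarizable continuum model of toluene at B3LYP-D3(BJ)/def2-SVP, in electronic energy, raises the barrier, counted from the separated molecules, by 2.1 kcal/mol. And going from the gas phase to the SMD (solvation model based on density) continuum model of toluene at B3LYP-D3(BJ)/def2-SVP, in electronic energy, raises the barrier, counted from the separated molecules, by 2.8 kcal/mol.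

Where does the step lead? The step shows a reaction energy of -6.6 kcal/mol at B3LYP-D3(BJ)/def2-SVP in the gas phase, in electronic energy, between the minima at the two ends of the path. It has a reaction energy of -14.0 kcal/mol at ωB97M-V/def2-TZVP//B3LYP-D3(BJ)/def2-SVP in the gas phase, in electronic energy, between the minima at the two ends of the path.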